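Bonds that have to change in `C[Si](C)(C)O[C@H:7]1[CH2:8][CH2:4][C:3]1=O>>C[Si](C)(C)O[CH:7]=[CH2:8].O=[C:3]=[CH2:4]`: C4-C8 breaks, C7-C3 breaks, C4-C3 rises to a double bond and C8-C7 rises to a double bond, while no bond between new partner atoms has to be made. Reading the left side: a four-membered ring of C3, C4, C8 and C7, with the carbonyl oxygen on C3 and the trimethylsilyloxy group on C7. The two bonds that break are opposite sides of that ring, so it comes apart into two fragments of two ring carbons each. C3 and C4 leave with the carbonyl oxygen as `C=C=O`, and C7 and C8 keep the silyloxy group as `[CH2:8]=[CH:7]O[Si](C)(C)C`. C7 is a stereocentre as drawn; in the alkene it no longer is.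

The step drawn here, read from left to right, is a [2+2] cycloreversion of a cyclobutanone to a ketene and an alkene.

The saddle point and the minima on both sides were optimised at B3LYP-D3(BJ)/def2-SVP, and every other level in these notes is a single point on those structures. What I want to pin down: how high does this saddle point stand above the reactant, and how far does that number differ from level to level? And what does the energy between the two sides come to at each level?

Convention for these notes: what follows is electronic energy at B3LYP-D3(BJ)/def2-SVP in the gas phase wherever nothing else is named, with each barrier counted from the reactant at its lowest located minimum.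

The starting number is a barrier in electronic energy above the reactant at its lowest located minimum at B3LYP-D3(BJ)/def2-SVP in the gas phase that comes to 52.7 kcal/mol. The first single point brings a barrier in electronic energy above the reactant at its lowest located minimum at PBE0-D3(BJ)/def2-SVP//B3LYP-D3(BJ)/def2-SVP in the gas phase that comes to 57.8 kcal/mol. The second has a barrier in electronic energy above the reactant at its lowest located minimum at PBE0-D3(BJ)/def2-TZVP//B3LYP-D3(BJ)/def2-SVP in the gas phase that comes to 55.7 kcal/mol. Then comes a barrier in electronic energy above the reactant at its lowest located minimum at ωB97X-D/def2-SVP//B3LYP-D3(BJ)/def2-SVP in the gas phase that comes to 61.2 kcal/mol. The last of the four has a barrier in electronic energy above the reactant at its lowest located minimum at ωB97M-V/def2-TZVP//B3LYP-D3(BJ)/def2-SVP in the gas phase that comes to 57.9 kcal/mol.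

Now the two sides, with `C=CO[Si](C)(C)C` and `C=C=O` set apart from `C[Si](C)(C)O[C@H]1CCC1=O`. The calculation starts from a 24.5 kcal/mol reaction energy in electronic energy between the separate, relaxed molecules of the two sides at B3LYP-D3(BJ)/def2-SVP in the gas phase. Taking the single points in the same sequence, the first has a 32.8 kcal/mol reaction energy in electronic energy between the separate, relaxed molecules of the two sides at PBE0-D3(BJ)/def2-SVP//B3LYP-D3(BJ)/def2-SVP in the gas phase. Next stands a 27.3 kcal/mol reaction energy in electronic energy between the separate, relaxed molecules of the two sides at PBE0-D3(BJ)/def2-TZVP//B3LYP-D3(BJ)/def2-SVP in the gas phase. The third brings a 30.3 kcal/mol reaction energy in electronic energy between the separate, relaxed molecules of the two sides at ωB97X-D/def2-SVP//B3LYP-D3(BJ)/def2-SVP in the gas phase. The fourth has a 23.9 kcal/mol reaction energy in electronic energy between the separate, relaxed molecules of the two sides at ωB97M-V/def2-TZVP//B3LYP-D3(BJ)/def2-SVP in the gas phase.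

Back to the saddle point, for the shifts against the level of the geometry, in the same sequence of levels. For the first single point, going from B3LYP-D3(BJ)/def2-SVP to PBE0-D3(BJ)/def2-SVP//B3LYP-D3(BJ)/def2-SVP, in electronic energy in the gas phase, raises the barrier, counted from the reactant at its lowest located minimum, by 5.1 kcal/mol. With the second, going from B3LYP-D3(BJ)/def2-SVP to PBE0-D3(BJ)/def2-TZVP//B3LYP-D3(BJ)/def2-SVP, in electronic energy in the gas phase, raises the barrier, counted from the reactant at its lowest located minimum, by 3.1 kcal/mol. For the third, going from B3LYP-D3(BJ)/def2-SVP to ωB97X-D/def2-SVP//B3LYP-D3(BJ)/def2-SVP, in electronic energy in the gas phase, raises the barrier, counted from the reactant at its lowest located minimum, by 8.5 kcal/mol. And for the fourth, going from B3LYP-D3(BJ)/def2-SVP to ωB97M-V/def2-TZVP//B3LYP-D3(BJ)/def2-SVP, in electronic energy in the gas phase, raises the barrier, counted from the reactant at its lowest located minimum, by 5.3 kcal/mol.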